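`C[CH2:7][OH:6].C[Si](C)(C)C[N:8]=[CH2:2]>>C[CH:7]=[O:6].C[Si](C)(C)C[NH:8][CH3:2]`

`C[CH2:7][OH:6].CC(C)[N:8]=[CH2:2]>>C[CH:7]=[O:6].CC(C)[NH:8][CH3:2]`

Taken from left to right as drawn, each of the two reactions is an uncatalysed transfer of two hydrogens from an alcohol to an imine.

One change separates the two drawings: the group on N8, which is (trimethylsilyl)methyl in the (trimethylsilyl)methyl member and isopropyl in the isopropyl member. Note to self: the bond changes are the same in both, so I only need them once. Left-hand side of each: ethanol plus an imine with a double bond between C2 and N8. Right-hand side of each: acetaldehyde plus a secondary amine that has a methyl group on N8 and the former H6 on N8. New on the right are H7-C2 and H6-N8. Gone from the left are H7-C7 and O6-H6. C7-O6 rises to a double bond, and C2-N8 drops to a single bond. Now the position of the changed group: on both sides it stands directly on N8, one of the atoms whose bonds change, and one bond away from C2. In the (trimethylsilyl)methyl member, N8 is bonded to the group's methylene carbon, and that carbon bears the silicon. In the isopropyl member, N8 is bonded to the group's central carbon, which bears two methyl groups.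

The four reaction energies are electronic energies, computed for the gas phase; lower means more negative or less positive, and a lower member is named only where the two differ by more than 1.0 kcal/mol; one definition serves both members: right-hand side less left-hand side, taken between the separate, relaxed molecules of the two sides; at neither level is a structure relaxed again: reactants and products stand as optimised at B3LYP-D3(BJ)/def2-SVP.

At B3LYP/def2-SVP the reaction energy of the (trimethylsilyl)methyl member is -8.0 kcal/mol and that of the isopropyl member -8.8 kcal/mol: a difference of 0.8 kcal/mol, too close to call.

The (trimethylsilyl)methyl member's reaction energy at B3LYP-D3(BJ)/def2-SVP amounts to -7.9 kcal/mol, the isopropyl member's to -9.2 kcal/mol: a difference of 1.3 kcal/mol, and the isopropyl member lies lower.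

The difference, the isopropyl member's reaction energy less the (trimethylsilyl)methyl member's, is what a formal exchange would cost or give: the isopropyl member's reaction forwards together with the (trimethylsilyl)methyl member's backwards.

As the level changes, the (trimethylsilyl)methyl member's reaction energy shifts by +0.1 kcal/mol, the isopropyl member's by -0.4 kcal/mol; with its sign, the difference is -0.8 kcal/mol before and -1.3 kcal/mol after the change, 0.5 kcal/mol apart.

For 166 counted pairs from 154 reactions of the class, by size, reaction energies shift by 0.5 kcal/mol in the median and differences change by 0.2 kcal/mol; eight in ten differences change by no more than 0.6 kcal/mol; a lower member can be named at B3LYP/def2-SVP in 115 pairs: at B3LYP-D3(BJ)/def2-SVP the same member is lower in 107, the other in none, and the call is too close in 8; this pair is one of the pairs counted for the class.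

Given a further pair from this class, no correction is applied: the difference at B3LYP/def2-SVP is taken over at B3LYP-D3(BJ)/def2-SVP, and eight times out of ten that misses by 0.6 kcal/mol or less; of the 115 ranked pairs the ranking survives in 107; single reaction energies are shifted at least twice as much, 0.5 kcal/mol against 0.2 kcal/mol in the median; whether either level is right in itself, these counts do not say.

In this pair the difference changes by 0.5 kcal/mol, within the rule's 0.6 kcal/mol; the call is too close at B3LYP/def2-SVP; at B3LYP-D3(BJ)/def2-SVP the lower reaction energy belongs to the isopropyl member.

How often such an estimate holds was counted on some computed cases of the class; for further cases it may hold less often.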